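Look at the two ends of the chain in `CC(C)C[C:9]([N-:2][N+:3]#[C:4]C)=[O:7]>>CC(C)C[c:9]1[n:2][n:3][c:4](C)[o:7]1`: a methyl group sits on C4, and an isobutyl group, joined through its methylene carbon, sits on C9. The step drawn here, read from left to right, is a ring closure of an N-acyl nitrile imine to a 1,3,4-oxadiazole. What do you have on the left? You have an open chain running C4, N3, N2, C9, O7. C4 is triple-bonded to N3, which carries a formal positive charge. N2 carries a formal negative charge and is single-bonded to C9, the carbonyl carbon, and O7 is the carbonyl oxygen. And on the right? The product is a neutral five-membered ring with two adjacent nitrogens. Which bond is new? C4-O7 forms, and it is the one new bond, closing the ring through O7. Which bonds are gone? None is gone outright; you read the remaining changes as changes of bond order. C9-O7 drops to a single bond, and N2-C9 rises to a double bond. C4-N3, a triple bond on the left, is a double bond in the ring. The formal charges on N2 and N3 are gone on the right.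

The two levels differ in how the energy is computed, not in the structures: the geometries are those of B3LYP-D3(BJ)/def2-SVP; the comparison is of electronic energies in the gas phase; reaction energies are differences between the reactant and the product, each at its lowest located minimum. At M06-2X/def2-TZVP this step's reaction energy is -37.8 kcal/mol; at ωB97M-V/def2-TZVP it is -41.2 kcal/mol; the shift is -3.4 kcal/mol. Among the 134 steps counted for this class, shifts run from -3.6 kcal/mol to -3.1 kcal/mol in eight cases of ten, with a median of -3.3 kcal/mol; this step is among those counted and lies inside that span. As to a further step of the class, the reaction energy at ωB97M-V/def2-TZVP is estimated as the one at M06-2X/def2-TZVP less 3.3 kcal/mol; 0.3 kcal/mol is the margin, that span's farthest reach from its median; the margin is on the shift between the two levels alone, not on how accurate either level is. For this step the rule yields -37.8 kcal/mol less 3.3 kcal/mol, that is -41.1 kcal/mol, against -41.2 kcal/mol at ωB97M-V/def2-TZVP, a gap of 0.1 kcal/mol, inside the margin.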